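In `Clc1ccc([CH:3]=[N+:1]=[N-:2])cc1.FC(F)(F)[C:4]#[CH:6]>>FC(F)(F)[C:4]1=[CH:6][C@H:3](c2ccc(Cl)cc2)[N:1]=[N:2]1`, which bonds between C3, C6, N2 and C4 have to be made, and which have to be broken?

As drawn, from left to right, this step is a 1,3-dipolar cycloaddition of a diazo compound to an alkyne.

Two bonds form: C3-C6 and N2-C4. No atom leaves its partner, and no bond is lost outright.

What does each molecule bring to these bonds? The first is a diazo compound. Its carbon, C3, carries one hydrogen and a phenyl ring with a chlorine para to it, and from C3 runs a chain of two nitrogens, N1 in the middle and N2 at the end. The second is an alkyne with two different ends: C4 carries a trifluoromethyl group and is the carbon that takes N2, while C6 carries a hydrogen and is the carbon that takes C3.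

What becomes of the multiple bonds at these atoms? C3-N1 drops to a single bond, and C6-C4, triple in the alkyne, drops to a double bond. The diazo compound is drawn with a plus charge on N1 and a minus charge on N2, and the product is drawn with no formal charges.

What does the product look like as drawn? It holds a ring of five atoms: C3, N1, N2, C4 and C6. C3 is the ring atom with four single bonds, to N1, to C6, to its hydrogen and to the chlorophenyl ring, and it is drawn as a stereocentre.

The structures are the gas-phase ones throughout, and a solvent model is laid on them in single-point calculations; as its zero a barrier has the separated molecules; one level serves throughout, B3LYP-D3(BJ)/def2-SVP, and the energies are electronic.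

For this step a barrier of 8.6 kcal/mol in a conductor-like polarizable continuum model of acetonitrile stands beside one of 7.7 kcal/mol in the SMD (solvation model based on density) continuum model of acetonitrile: the change of model shifts the barrier by -0.9 kcal/mol.

Looking at all 520 counted steps of this class, a median shift of -0.8 kcal/mol is found, and a span of -1.3 kcal/mol to -0.2 kcal/mol for eight of ten; this step is one of the counted; it lies within that span.

Turning to a further step of this class, its barrier in the conductor-like model of acetonitrile less 0.8 kcal/mol stands for the one in the SMD model of acetonitrile, in most cases within 0.6 kcal/mol, the farthest that the span runs from its median; that margin is on the change of model alone; at 0.6 kcal/mol the margin is over half of the median's 0.8 kcal/mol: the rule says which way the barrier shifts rather than how far.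

This step's barrier by the rule is 8.6 kcal/mol less 0.8 kcal/mol, which is 7.8 kcal/mol; computed in the SMD model of acetonitrile, the barrier is 7.7 kcal/mol; the two lie 0.1 kcal/mol apart, inside the margin; with nothing taken off the gap would be 0.9 kcal/mol.

How often such an estimate holds was counted on some computed cases of the class; for further cases it may hold less often.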